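Let us start with what sits around the reacting atoms in `C[C:6](=[O:7])[N:3](C)[SiH2:1]C1CC1>>C/[C:6]([O:7][SiH2:1]C1CC1)=[N:3]\C`. N3 carries a methyl group and Si1. C6 carries a methyl group and is double-bonded to O7. Si1 carries two hydrogens and a cyclopropyl group. The step drawn here, read from left to right, is a 1,3-shift of a silyl group from nitrogen to oxygen. On the board that means Si1-O7 forms and Si1-N3 breaks, while N3-C6 rises to a double bond and C6-O7 drops to a single bond.

A forecaster with the structures alone would start from silicon. The forecaster reasoned that silicon would accept extra coordination readily. It reasoned that O7 would lean toward Si1 and build a partial bond while Si1-N3 stayed essentially intact. The forecaster concluded that Si1-O7 would change first and that Si1-N3 would release only as the new bond took hold. The forecaster argued that a five-coordinate silicon would be no minimum of its own, so a single transition state should carry the change. It thought that the geometry of the shift and the partial loss of amide stabilisation would cost energy, while the two hydrogens on silicon should make five-coordination cheaper to reach. The forecaster judged that the product would lie close to the reactant in stability, so the transition state should sit near the middle of the path.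

Two conventions go on the board now. Energies are given in electronic energy at B3LYP-D3(BJ)/def2-SVP in the gas phase, unless something else is named, and a barrier is counted from the minimum at the reactant end of the path. In the same way, by bond order is meant the Wiberg bond order in the IAO basis, by charge the IAO charge.

Let us put a finger on Si1-O7 and Si1-N3. 2% into the stretch of the path in which the bonds change, the electronic energy at B3LYP-D3(BJ)/def2-SVP in the gas phase stands at 3.7 kcal/mol above the minimum at the reactant end of the path; Si1-O7 is 2.47 Å long (bond order 0.11), Si1-N3 is 1.81 Å long (0.75). Where does the transition state lie? The transition state comes at 50% of the stretch of the path in which the bonds change. The blind forecast that the transition state would be central holds: judged by how far the bond changes have come, the transition state is central. For the climb the calculation gives a 15.1 kcal/mol barrier in electronic energy above the minimum at the reactant end of the path at B3LYP-D3(BJ)/def2-SVP in the gas phase. Right beside it stands a 13.1 kcal/mol barrier in electronic energy above the minimum at the reactant end of the path at ωB97M-V/def2-TZVP//B3LYP-D3(BJ)/def2-SVP in the gas phase. The blind forecast of 24.0 kcal/mol for the barrier in electronic energy above the minimum at the reactant end of the path at B3LYP-D3(BJ)/def2-SVP in the gas phase came out 8.9 kcal/mol too high.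

How far along the stretch does each silicon bond reach half of its change? Si1-O7 reaches half of its change at 42% of the stretch of the path in which the bonds change, and Si1-N3 reaches half of its change at 51% of that stretch. As for the sequence of the two silicon bonds, the blind forecast that Si1-O7 would change before Si1-N3 along the path has the numbers leaning in its favour: they put Si1-O7 ahead, though not by enough on every measure for a firm call. The forecast that the path would run in one stage holds: the path has a single stage.

We go back to Si1-O7 and Si1-N3 for one more look. 98% into the stretch of the path in which the bonds change, the electronic energy at B3LYP-D3(BJ)/def2-SVP in the gas phase stands at 7.5 kcal/mol above the minimum at the reactant end of the path; Si1-O7 is 1.73 Å long (bond order 0.70), Si1-N3 is 2.59 Å long (0.11). Across the step the calculation gives a reaction energy of 5.7 kcal/mol in electronic energy between the minima at the two ends of the path at B3LYP-D3(BJ)/def2-SVP in the gas phase. At this level the product lies higher, relative to the reactant, than the forecaster expected.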